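Which bonds must be made and broken in `CC(C)(C)[C@H:6]([CH3:1])[N+:3](C)(C)[O-:5]>>CC(C)(C)[CH:6]=[CH2:1].C[N:3](C)[OH:5]`, and what barrier does the calculation give for this step? H1-O5 has to form, and H1-C1 and C6-N3 have to break. The step drawn here, read from left to right, is a Cope elimination. The reactant is a tertiary amine oxide: N3 carries a formal positive charge and two methyl groups, and O5, bonded to N3 alone, carries a formal negative charge. The third carbon on N3 is C6, a stereocentre that also bears one hydrogen, a tert-butyl group and the methyl carbon C1. H1 is one of the three hydrogens on C1. Within this one molecule, H1 passes from C1 to O5, and N3 parts from C6, taking O5 and its two methyl groups with it. Two molecules result. In the alkene `[CH2:1]=[CH:6]C(C)(C)C`, C1-C6 rises to a double bond; C1 is now a methylene end, and C6 bears one hydrogen and the tert-butyl group. In the hydroxylamine `C[N:3](C)[OH:5]`, the new bond is H1-O5, and N3 has lost its formal charge. Geometries from B3LYP-D3(BJ)/def2-SVP; on them electronic energies in the gas phase, barriers from the reactant at its lowest located minimum. At B3LYP-D3(BJ)/def2-SVP this step's barrier is 16.6 kcal/mol, at B3LYP-D3(BJ)/def2-TZVP 17.8 kcal/mol: a move by +1.2 kcal/mol. Eight of ten of the 58 steps of its class computed alike show a move between +1.7 kcal/mol and +3.7 kcal/mol, with a median of +2.9 kcal/mol: this step lies under the lower end of that span. The barrier at B3LYP-D3(BJ)/def2-TZVP of a next step computed alike is estimated by its barrier at B3LYP-D3(BJ)/def2-SVP with the class's median added, give or take 1.2 kcal/mol: it held in eight of ten or more of these steps. Taken as it is, this step's barrier at B3LYP-D3(BJ)/def2-SVP misses the one at B3LYP-D3(BJ)/def2-TZVP by 1.2 kcal/mol; with the median added the sum reads 19.5 kcal/mol and misses by 1.7 kcal/mol: outside the allowance; here the barrier at B3LYP-D3(BJ)/def2-SVP taken as it is lies nearer than the sum. The 58 steps counted include this step. This step's barrier is better taken from ωB97M-V/def2-TZVP, which on the same geometries gives 25.8 kcal/mol.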